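`C[C:3](=[CH2:9])[N-:1][N+:8]#[C:6]C`

Methyl groups sit on C3 and C6, and C9 is a methylene end, in this step: `C[C:3](=[CH2:9])[N-:1][N+:8]#[C:6]C>>C[C:3]1=[N:1][N:8]=[C:6](C)[CH2:9]1`.

As drawn, from left to right, this step is a 1,5-electrocyclisation of an N-vinyl nitrile imine.

What is the molecule on the left? It is an open chain: C9 is double-bonded to C3, C3 is bonded to N1, N1 to N8, and N8 is triple-bonded to C6. N1 carries the formal negative charge and N8 the formal positive charge.

What is the molecule on the right? It is a neutral ring of five atoms, three carbons and two nitrogens. C9 stands in it as a methylene group between C3 and C6.

Which bonds differ between the two sides? C6-C9 forms, and this new bond closes the ring. No link between atoms is gone. C3-C9 drops to a single bond. N1-C3 rises to a double bond. C6-N8, triple on the left, is double on the right.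

Electronic energies in the gas phase are used throughout; each reaction energy is taken between the reactant and the product, each at its lowest located minimum; one set of geometries, optimised at B3LYP-D3(BJ)/def2-SVP, serves both levels.

From B3LYP/def2-SVP to B3LYP-D3(BJ)/def2-SVP this step's reaction energy goes from -38.8 kcal/mol to -39.9 kcal/mol, a shift of -1.1 kcal/mol.

Within the class, over 133 counted steps, the same change of level shifts the reaction energy by -1.5 kcal/mol in the median, by -2.1 kcal/mol to -0.7 kcal/mol in eight of ten; among those counted, this step lies inside that span.

On a further step of the class, take 1.5 kcal/mol off the value at B3LYP/def2-SVP, and the result estimates that step's reaction energy at B3LYP-D3(BJ)/def2-SVP, give or take 0.8 kcal/mol (how far that span reaches from its median); such a margin covers the move from one level to the other and says nothing of the error left at the second.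

On this step: -38.8 kcal/mol less 1.5 kcal/mol gives -40.3 kcal/mol; the value computed at B3LYP-D3(BJ)/def2-SVP is -39.9 kcal/mol, 0.4 kcal/mol away, inside the margin. With the geometries unchanged, a better level, ωB97M-V/def2-TZVP, gives this step a reaction energy of -50.8 kcal/mol.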